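Let us begin with what you can read straight off the structures: `O=[C:4]=[CH:6]Cl.CCC(C)=[C:8]=[O:1]>>CC/C(C)=[C:8]1/[C@H:6](Cl)[C:4](=O)[O:1]1`. What sits on the reacting atoms? On the left stands chloroketene, `O=[C:4]=[CH:6]Cl`. Its C6 carries one chlorine atom and one hydrogen atom, and it is double-bonded to C4. C4 carries the unlabelled oxygen of that ketene. On the right stands a second ketene, `CCC(C)=[C:8]=[O:1]`. Its C8 is double-bonded to O1, and on its other side it is double-bonded to a carbon that bears a methyl group and an ethyl group. That carbon is the neighbour of C8, and you will meet it again in the product. C8 itself carries no hydrogen, and neither does C4.

As drawn, from left to right, this step is a [2+2] cycloaddition of two ketenes to a 4-alkylidene beta-lactone (the diketene type).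

Now, which atoms join? Look at the product, `CC/C(C)=[C:8]1/[C@H:6](Cl)[C:4](=O)[O:1]1`, and trace the labels. C6-C8 forms: this new bond links the carbon bearing chlorine in one ketene to the carbon holding O1 in the other. C4-O1 forms as well: this new bond links the carbon of chloroketene to the oxygen of the second ketene. What becomes of the old double bonds? C6-C4 drops to a single bond. C8-O1 drops to a single bond. Follow these four connections round and you come back to where you started, so the product holds a four-membered ring of C8, C6, C4 and O1.

What does each ring atom bear in the product? C6 still carries its chlorine and its hydrogen, and it is drawn as a stereocentre. C4 still carries its unlabelled oxygen, now as a carbonyl oxygen. O1 is the ring oxygen, bonded to C4 and C8. C8 keeps its double bond to the carbon with the methyl and ethyl groups, and that double bond now stands outside the ring as the alkylidene group.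

Counted from the complex of the two partners, the energies are electronic, at B3LYP-D3(BJ)/def2-SVP in the gas phase; how far a bond has come is measured by the share made of its change in Wiberg bond order from end to end of the path. The step has a barrier of 22.4 kcal/mol and a reaction energy of -31.3 kcal/mol. The saddle point in numbers: C6-C8 2.02 Å (bond order 0.39) and C4-O1 2.10 Å (bond order 0.22). On the mean the two forming bonds have come 30% of their way at the saddle point; the 251 steps of its class computed alike show a median of 33%, eight of ten between 26% and 44%: this step lies inside that span. Of these steps the half with a reaction energy of -30.8 kcal/mol or under has its saddle points at a median of 28%, the other half at 39%: in this class the bonds have come less far at the saddle points of the more downhill steps; this step is of the more downhill half. Its class beside two others computed alike, in the order of their median reaction energies; each gives that median and the median of how far the bonds have come at the saddle points: a loss of carbon dioxide from a dioxazolone to an isocyanate (the Lossen type), 65 steps: -46.0 kcal/mol, 45%; this step's class, 251 steps: -30.8 kcal/mol, 33%; a 1,5-electrocyclisation of a vinyldiazo compound to a 3H-pyrazole, 58 steps: -2.4 kcal/mol, 41%. Of every 100 steps of this step's class 97 have the bond in C6-C8's place further along at the saddle point, 0 the one in C4-O1's place, and in 3 the two are level or no call can be made; in this step C6-C8 is the further along. On a next step of this step's class allow for 11 points to either side of the class's median: eight of ten or more of its steps lie within that; less far the more downhill that next step is. At the more reliable ωB97M-V/def2-TZVP the median reaction energy for the 1,5-electrocyclisation of a vinyldiazo compound to a 3H-pyrazole would be about -9 kcal/mol in place of -2.4 kcal/mol.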